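On seeing `c1ccc(O[C:4]([S:8][CH2:7][CH:9]=[CH2:1])=[CH2:2])cc1` next to `c1ccc(O[C:4](=[S:8])[CH2:2][CH2:1][CH:9]=[CH2:7])cc1`, the forecaster thought of a sigmatropic shift of the allyl group through a six-membered ring, from sulfur to the terminal carbon of the neighbouring double bond. The drawn structures say what has to happen. C2-C1 forms and S8-C7 breaks. C4-S8 rises to a double bond, and C7-C9 does likewise. C2-C4 drops to a single bond, and so does C9-C1. The phenoxy group stays on C4 throughout.

The forecaster reasoned that the phenoxy oxygen on C4 should act as a donor at the carbon that becomes the thiocarbonyl carbon. It reasoned that such a donor would stabilise a partly charge-separated ring of reacting atoms, and that the barrier should therefore come down relative to the plain allyl vinyl sulfide. The forecaster thought of sulfur as large and soft, so that its bond to the allyl carbon should be weak and should stretch readily. The forecaster judged the new thiocarbonyl double bond to be a weak one, so that the driving force was expected to be small. From these points the forecaster expected a barrier somewhat under that of the oxygen analogue. For the geometry, the forecaster pictured a chair in which both changing bonds would be stretched well beyond ordinary single bonds, and it reasoned that the sulfur-carbon distance should be the longer of the two. The forecaster assumed that bond making and bond breaking would both be about midway, and with a mild release of energy it expected a transition state lying centrally between the two sides.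

Now to what the calculation gives. The reacting atoms form a ring of six atoms in a chair shape at the saddle point, the path runs in one stage, and the structure there has a single imaginary frequency of 404i cm-1. The new carbon-carbon bond comes up as C2-C1 at 2.21 Å at the transition state, on its way to C2-C1 at 1.54 Å at the product end of the path. On this distance, the blind forecast of 2.25 Å for C2-C1 at the transition state is 0.04 Å longer than the calculated value and counts as a hit. The sulfur-carbon bond starts as S8-C7 at 1.85 Å at the reactant end of the path, and the optimised saddle point has S8-C7 at 2.30 Å at the transition state. The forecast of 2.45 Å for S8-C7 is 0.15 Å longer than the calculated value and counts as a hit.

How much of each bond is there at that point? A word on terms before the answer: by bond order is meant the Wiberg bond order in the IAO basis, by charge the IAO charge, at B3LYP-D3(BJ)/def2-SVP. The analysis finds C2-C1 with a bond order of 0.37 at the transition state and S8-C7 with a bond order of 0.49. Around the rest of the ring stand C4-S8 with a bond order of 1.33, C7-C9 with a bond order of 1.41 and C2-C4 with a bond order of 1.48, and the ring is completed by C9-C1 with a bond order of 1.50. In the calculation, the two forming and breaking bonds have made 43% of their change in bond order on average, with a synchronicity of 0.87 at the transition state. As for where the saddle point lies between the two sides, the blind forecast that the transition state would be central holds: the transition state is central.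

What remains is the height of the climb and the energy of the product. For the convention, energies are given in electronic energy at ωB97X-D/def2-TZVP//B3LYP-D3(BJ)/def2-SVP in the gas phase, unless something else is named, and a barrier is counted from the reactant at its lowest located minimum. The rearrangement to the thiono ester comes with a reaction energy of -14.2 kcal/mol in electronic energy between the separate, relaxed molecules of the two sides at ωB97X-D/def2-TZVP//B3LYP-D3(BJ)/def2-SVP in the gas phase. At this level, the driving force is larger than the small one the forecaster expected. The chair saddle point corresponds to a barrier of 24.6 kcal/mol in electronic energy above the reactant at its lowest located minimum at ωB97X-D/def2-TZVP//B3LYP-D3(BJ)/def2-SVP in the gas phase. Regarding that figure, the blind forecast of 23.0 kcal/mol for the barrier in electronic energy above the reactant at its lowest located minimum at ωB97X-D/def2-TZVP//B3LYP-D3(BJ)/def2-SVP in the gas phase lies 1.6 kcal/mol under the calculated value and counts as a hit.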